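At the reactant end of the path sits `C[Si](C)(C)[C@H:6]([CH:3]=[CH2:7])[O:9][C:8](C(F)(F)F)=[NH:4]`. Check it atom by atom. C6 carries a trimethylsilyl group, O9 and C3. C3 is double-bonded to the terminal carbon C7. O9 links C6 to C8. C8 carries the trifluoromethyl group and a double bond to N4, and N4 bears one hydrogen. Neither side of the step holds a ring as drawn. The step to be tested is `C[Si](C)(C)[C@H:6]([CH:3]=[CH2:7])[O:9][C:8](C(F)(F)F)=[NH:4]>>C[Si](C)(C)/[CH:6]=[CH:3]\[CH2:7][NH:4][C:8](C(F)(F)F)=[O:9]`. The step drawn here, read from left to right, is a [3,3]-sigmatropic rearrangement of an allylic imidate to an amide (the Overman type).

Read the right side the same way. C6 and C3 share the double bond there, and C7 is a methylene group bonded to N4. O9 ends up on C8 alone, and N4 ends up between C7 and C8. C6 keeps its trimethylsilyl group, and C8 keeps the trifluoromethyl group.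

Now compare the two sides bond by bond. N4-C7 forms and O9-C6 breaks. C8-O9 rises to a double bond, and C6-C3 rises to a double bond. N4-C8 drops to a single bond, and C3-C7 drops to a single bond. A drawing carries neither timing nor height, and both need checking.

For the numbers ahead, the charges are IAO charges and the bond orders are of Wiberg's kind, in the IAO basis. What follows is electronic energy at B3LYP-D3(BJ)/def2-SVP in the gas phase, with each barrier counted from the minimum at the reactant end of the path, wherever nothing else is named.

How long are N4-C7 and O9-C6 on the climb? 23% into the stretch of the path in which the bonds change, the electronic energy at B3LYP-D3(BJ)/def2-SVP in the gas phase stands at 28.1 kcal/mol above the minimum at the reactant end of the path; N4-C7 is 2.44 Å long (bond order 0.09), O9-C6 is 1.74 Å long (0.65).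

Next comes the saddle point, with N4-C7 and O9-C6 still in view. At the transition state the reacting atoms form a ring of six atoms, chair in shape. Where on the way does the transition state lie? The transition state lies at 46% of the stretch of the path in which the bonds change. How high does it stand? The calculation finds a barrier that comes to 33.1 kcal/mol above the minimum at the reactant end of the path, in electronic energy at B3LYP-D3(BJ)/def2-SVP in the gas phase. Beside it stands a barrier that comes to 38.4 kcal/mol above the minimum at the reactant end of the path, in electronic energy at ωB97M-V/def2-TZVP//B3LYP-D3(BJ)/def2-SVP in the gas phase.

Which of O9-C6 and N4-C7 has come further there? At the transition state, O9-C6 is further along than N4-C7. And how far have the bond changes come overall? Judged by how far the bond changes have come at the transition state, 44% on average (under 40% early, over 60% late), the transition state is central; the per cent of the stretch says where it lies on the way, which is another measure.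

Do O9-C6 and N4-C7 change together, or one after the other? Along the path O9-C6 changes before N4-C7. By the calculation, O9-C6 is half changed at 40% of the stretch of the path in which the bonds change, and N4-C7 is half changed at 61% of that stretch. Along the path the bonds change in one stage.

What do N4-C7 and O9-C6 show further on? 100% into the stretch of the path in which the bonds change, the electronic energy at B3LYP-D3(BJ)/def2-SVP in the gas phase stands at 5.5 kcal/mol above the minimum at the reactant end of the path; N4-C7 is 1.55 Å long (bond order 0.91), O9-C6 is 2.43 Å long (0.03).

At 100% of that stretch the path is not yet at its end: the energy there lies 24.3 kcal/mol above the minimum at the product end of the path. The step has a reaction energy of -18.8 kcal/mol between the minima at the two ends of the path, in electronic energy at B3LYP-D3(BJ)/def2-SVP in the gas phase.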